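The oxazol-2-yl member is drawn as `[CH2:9]=[N+:3]=[N-:8].c1coc([C:6]#[CH:1])n1>>c1coc([C:6]2=[CH:1][CH2:9][N:3]=[N:8]2)n1`, and the 4-(methoxycarbonyl)phenyl member as `[CH2:9]=[N+:3]=[N-:8].COC(=O)c1ccc([C:6]#[CH:1])cc1>>COC(=O)c1ccc([C:6]2=[CH:1][CH2:9][N:3]=[N:8]2)cc1`. Taken from left to right as drawn, each of the two reactions is a 1,3-dipolar cycloaddition of a diazo compound to an alkyne.

The two structures differ at one place, the group on C6: the oxazol-2-yl member carries an oxazol-2-yl ring there, the 4-(methoxycarbonyl)phenyl member a 4-(methoxycarbonyl)phenyl ring. On the left-hand side of each reaction stand two molecules: diazomethane, with the chain C9, N3, N8, and a terminal alkyne whose triple bond joins C1, which carries hydrogen, to C6, which carries the group. N3 bears a positive formal charge and N8 a negative one. On the right-hand side stands one molecule, a five-membered ring of C6, C1, C9, N3 and N8, in which neither formal charge remains. Two bonds form in each reaction: C9-C1 and N8-C6. C9-N3, double on the left-hand side, drops to a single bond, and the triple bond C1-C6 is a double bond on the right-hand side. The group is bonded directly to C6 on both sides, so it stands on an atom whose bonds change: on the left-hand side at the inner alkyne carbon, on the right-hand side at the ring carbon bonded to N8 and C1. In the oxazol-2-yl member, the carbon attached to C6 lies between the oxygen and the nitrogen of the oxazole ring. In the 4-(methoxycarbonyl)phenyl member, the carbon attached to C6 belongs to a benzene ring, and the ester group stands para to it, further off from C6.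

The same structures, those optimised at B3LYP-D3(BJ)/def2-SVP, are used at both levels; what is compared throughout is the electronic reaction energy in the gas phase; which member has the lower, that is the more negative, reaction energy is said only for differences above 1.0 kcal/mol; both reaction energies are defined alike: the difference between the separate, relaxed molecules of the two sides, with the left-hand side subtracted. The oxazol-2-yl member's reaction energy at B3LYP-D3(BJ)/def2-SVP amounts to -57.3 kcal/mol, the 4-(methoxycarbonyl)phenyl member's to -56.2 kcal/mol; the oxazol-2-yl member's reaction energy is the lower of the two, by 1.1 kcal/mol. At B3LYP-D3(BJ)/def2-TZVP the reaction energy of the oxazol-2-yl member is -52.6 kcal/mol and that of the 4-(methoxycarbonyl)phenyl member -50.9 kcal/mol; the difference comes to 1.7 kcal/mol, and the lower value belongs to the oxazol-2-yl member. The 4-(methoxycarbonyl)phenyl member's reaction energy less the oxazol-2-yl member's equals the energy of an exchange on paper, in which the 4-(methoxycarbonyl)phenyl member's reaction runs forwards and the oxazol-2-yl member's backwards. Between B3LYP-D3(BJ)/def2-SVP and B3LYP-D3(BJ)/def2-TZVP the shifts in reaction energy are +4.7 kcal/mol for the oxazol-2-yl member, +5.3 kcal/mol for the 4-(methoxycarbonyl)phenyl member; the difference between the two changes by 0.6 kcal/mol, from +1.1 kcal/mol to +1.7 kcal/mol. From 491 reactions of this class 566 pairs were formed and counted: one reaction energy shifts by 5.3 kcal/mol and a pair's difference by 0.6 kcal/mol (median sizes); in eight pairs out of ten the difference changes by 1.2 kcal/mol at most; a lower member can be named at B3LYP-D3(BJ)/def2-SVP in 448 pairs: at B3LYP-D3(BJ)/def2-TZVP the same member is lower in 390, the other in 3, and the call is too close in 55; this pair was itself counted for the class. For one more pair from the class, the difference at B3LYP-D3(BJ)/def2-SVP serves as the estimate at B3LYP-D3(BJ)/def2-TZVP, to within 1.2 kcal/mol eight times out of ten; the ranking is kept in 390 of 448 ranked pairs; single reaction energies are shifted at least twice as much, 5.3 kcal/mol against 0.6 kcal/mol in the median; the accuracy of either level is not what these counts test. In this pair the difference changes by 0.6 kcal/mol, within the rule's 1.2 kcal/mol; and the oxazol-2-yl member keeps the lower reaction energy from B3LYP-D3(BJ)/def2-SVP to B3LYP-D3(BJ)/def2-TZVP.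

How often such an estimate holds was counted on some computed cases of the class; for further cases it may hold less often.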